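`C[SiH:8](C)[C@@H:5]1[CH:9]=[CH:1][CH:3]=[C:7]1c1cccc(Cl)c1`

A: The dimethylsilyl group sits on C5, a ring carbon that also carries a hydrogen, and the neighbouring ring carbon C7 carries the chlorophenyl group: `C[SiH:8](C)[C@@H:5]1[CH:9]=[CH:1][CH:3]=[C:7]1c1cccc(Cl)c1>>C[SiH:8](C)[C@:7]1(c2cccc(Cl)c2)[CH:5]=[CH:9][CH:1]=[CH:3]1`.

B: And on the product side?

A: C7 bears both the silicon and the aryl group, and C5 keeps its hydrogen. As drawn, from left to right, this step is a [1,5]-sigmatropic shift of a silyl group around a cyclopentadiene ring.

B: Which bonds change?

A: Si8-C5 breaks and Si8-C7 forms. C5-C9 rises to a double bond and C3-C1 rises to a double bond. C7-C3 drops to a single bond and C1-C9 drops to a single bond.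

B: What would the structures suggest for the barrier?

A: The forecaster reasoned that the long carbon-silicon bonds and the diffuse silicon orbital would make the bridging geometry inexpensive. The forecaster expected a barrier above that of a ring without the aryl group since the bridging silicon would have to approach a carbon already bearing that group.

B: And for the energy of the product?

A: The forecaster reasoned that C7 would become quaternary and that the aryl group would lose its conjugation with the diene. That should leave the product less stable than the reactant.

B: So how high does the climb go?

A: What follows is electronic energy at ωB97M-V/def2-TZVP on geometries from B3LYP-D3(BJ)/def2-SVP in the gas phase wherever nothing else is named, with each barrier counted from the reactant at its lowest located minimum. For this saddle point the calculation finds a barrier in electronic energy above the reactant at its lowest located minimum at ωB97M-V/def2-TZVP//B3LYP-D3(BJ)/def2-SVP in the gas phase that comes to 15.0 kcal/mol. The blind forecast of 17.0 kcal/mol for the barrier in electronic energy above the reactant at its lowest located minimum at ωB97M-V/def2-TZVP//B3LYP-D3(BJ)/def2-SVP in the gas phase came out 2.0 kcal/mol too high, which counts as a hit.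

B: What happens once zero-point energy is counted?

A: That brings a barrier in electronic energy with zero-point energy above the reactant at its lowest located minimum at ωB97M-V/def2-TZVP//B3LYP-D3(BJ)/def2-SVP in the gas phase that comes to 14.7 kcal/mol.

B: What is the enthalpy of activation, strictly?

A: It is the heat taken up at constant pressure on going from reactant to saddle point. This step shows a barrier in enthalpy above the reactant at its lowest located minimum at ωB97M-V/def2-TZVP//B3LYP-D3(BJ)/def2-SVP in the gas phase that comes to 14.3 kcal/mol.

B: Free energy?

A: The calculation arrives at a barrier in free energy (harmonic, 1 atm) above the reactant at its lowest located minimum at ωB97M-V/def2-TZVP//B3LYP-D3(BJ)/def2-SVP in the gas phase that comes to 15.7 kcal/mol.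

B: And the low modes?

A: Their treatment leaves a barrier in free energy (low modes after Grimme, 1 atm) above the reactant at its lowest located minimum at ωB97M-V/def2-TZVP//B3LYP-D3(BJ)/def2-SVP in the gas phase that comes to 15.4 kcal/mol.

B: The standard state?

A: That choice brings a barrier in free energy (harmonic, 1 M) above the reactant at its lowest located minimum at ωB97M-V/def2-TZVP//B3LYP-D3(BJ)/def2-SVP in the gas phase that comes to 15.7 kcal/mol. Beside it stands a barrier in free energy (low modes after Grimme, 1 M) above the reactant at its lowest located minimum at ωB97M-V/def2-TZVP//B3LYP-D3(BJ)/def2-SVP in the gas phase that comes to 15.4 kcal/mol.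

B: Where does the step lead?

A: The step ends with a 5.2 kcal/mol reaction energy in electronic energy between the minima at the two ends of the path at ωB97M-V/def2-TZVP//B3LYP-D3(BJ)/def2-SVP in the gas phase. It also shows a 7.2 kcal/mol reaction energy in electronic energy between the minima at the two ends of the path at B3LYP-D3(BJ)/def2-SVP in the gas phase. The two sides show a 5.2 kcal/mol reaction energy in electronic energy between the separate, relaxed molecules of the two sides at ωB97M-V/def2-TZVP//B3LYP-D3(BJ)/def2-SVP in the gas phase. The blind forecast of 4.0 kcal/mol for the reaction energy in electronic energy between the separate, relaxed molecules of the two sides at ωB97M-V/def2-TZVP//B3LYP-D3(BJ)/def2-SVP in the gas phase came out 1.2 kcal/mol too low, which counts as a hit.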